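Let us begin with the two drawings on the board: `n1(cc([c:5]([nH:2]c1=O)=[O:3])-c1n(C)ccn1)[C@@H]1O[C@H](CO)[C@H](C1)O.[OH2:8]>>n1ccn(c1-c1cn([C@H]2C[C@H](O)[C@H](O2)CO)c(=O)[n:2][c:5]1[OH:3])C.[OH2:8]`. On the left we have the substrate and the water. The substrate has a six-membered ring with two carbonyl groups. That ring carries a methylated five-membered ring with two nitrogens on one of its carbons, and a five-membered oxygen ring with two hydroxyl groups on one of its nitrogens. In the first ring N2 bears H2, and C5 beside it carries O3. On the right O3 bears the former H8, N2 bears no hydrogen, and the former H2 sits on O8 of the water. So O3-H8 and H2-O8 form, and N2-H2 and H8-O8 break.

What happens here is a proton shift from a nitrogen to the oxygen of the carbonyl group beside it, with water carrying the proton.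

Now we retell a forecast made from these drawings. The forecaster was shown the structures, the changing bonds, the method and the questions, and no number. The forecaster pictured the water bridging N2 and O3 in a cyclic arrangement. It reasoned that the water would hand H8 to O3 and take H2 from N2. The forecaster expected the two transfers to be concerted. It reasoned that the barrier should fall well below that of a direct shift with no water. It also reasoned that a barrier should remain because a neutral water would be neither a strong acid nor a strong base. The forecaster expected the zero-point loss in the two moving protons to lower the free barrier relative to the electronic one. It judged that the entropy change should be small for partners already bound. The forecaster expected both protons to lie roughly between their two atoms. It expected N2-H2 to be strongly stretched because it judged the nitrogen-bound proton to be the more acidic one and the imine nitrogen to be only a moderate base. It expected H8-O8 to be stretched too, with O3 taking up this proton.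

Now we put the calculation on the board. Both energies and geometries were taken from OrbMol v2, a neural network potential. The potential approximates ωB97M-V with def2-TZVPD. A small network trained on related steps at the potential's target DFT level corrected the electronic energies. We agree on one convention: the zero is the complex of the two partners, with gas-phase free energy (Grimme's treatment of low modes, at 298 K and 1 atm). Comparing the two sides of the board, the computed step has a reaction energy of 8.7 kcal/mol, from one end of the path to the other, where the products stay together as one complex. For the height of the step, the computation shows a 15.9 kcal/mol barrier. The blind guess of 16.0 kcal/mol for the barrier came out 0.1 kcal/mol too high. Only one starting arrangement and conformer of the partners was followed.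

We look next at the two new bonds to hydrogen, which in the product show an O3-H8 separation of 0.99 Å at the product end and H2-O8 measuring 0.98 Å at the end of the path. O3-H8 at the saddle point, 1.22 Å, and H2-O8, 1.19 Å, are about the same. GFN2-xTB yielded the Wiberg bond orders. On that scale the computed saddle point has an O3-H8 bond order of 0.40 at the transition state and an H2-O8 bond order of 0.49. Inside the ring, the same structure carries an N2-C5 bond order of 1.31 and a C5-O3 bond order of 1.38. For the two bonds that break, we write an N2-H2 bond order of 0.38 and an H8-O8 bond order of 0.44.

Then we turn to the ring nitrogen's bond, with N2-H2 of length 1.02 Å at the path's reactant end and N2-H2 measuring 1.31 Å in the transition structure. The guess of 1.28 Å for N2-H2 was 0.03 Å too short. The water's own bond comes next, with H8-O8 of length 0.97 Å in the path's first minimum and H8-O8 measuring 1.21 Å at the saddle. The forecast of 1.20 Å for H8-O8 was 0.01 Å too short. The correction enters the electronic energy only, and the thermal terms are the potential's own.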